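`C[CH2:8][C@@H:7]1[CH-:9][N@+:5]1(C)[CH:3]=O`

I start with the bonds. C8-C3 forms. C8-C7 breaks. N5-C3 breaks. That is the whole list of bonds made and cut, and I keep it in front of me.

Now the molecule itself, `C[CH2:8][C@@H:7]1[CH-:9][N@+:5]1(C)[CH:3]=O`. I see a ring of three atoms: N5, C7 and C9. N5 carries the positive formal charge, a methyl group and the formyl carbon C3. C9 carries the negative formal charge. C7 carries the ethyl group, and C8 is the methylene carbon of that ethyl group.

The products are `C[CH2:8][CH:3]=O` and `C[N:5]1[CH:9]=[CH:7]1`. I read them against the reactant. The ethyl group leaves C7 and ends up on C3, so the formyl group and the ethyl group go off as one aldehyde. The small ring keeps N5, C7 and C9, and both formal charges are gone. C9-C7 rises to a double bond.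

Which atoms take part at the saddle? C3, N5, C7 and C8. They make a ring of four atoms.

My questions are these. Where on the path does the transition state lie? How high is it? Do the two breaking bonds change in one go, or one after the other?

I need conventions in place. For what I say on bonds, the bond orders are of Wiberg's kind, in the IAO basis. For the energies, energies are given in electronic energy at B3LYP-D3(BJ)/def2-SVP in the gas phase, unless something else is named, and a barrier is counted from the minimum at the reactant end of the path.

I go to the reactant end of the stretch and look at the three bonds and the energy there. The calculation gives that at 1% of the stretch of the path in which the bonds change the electronic energy at B3LYP-D3(BJ)/def2-SVP in the gas phase is 18.5 kcal/mol above the minimum at the reactant end of the path, with C8-C3 at 2.50 Å (bond order 0.02), C8-C7 at 1.62 Å (0.95), N5-C3 at 1.45 Å (0.93).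

Next I want the top. I look for the place where the energy peaks, and I ask what the migrating carbon C8 is attached to at that place. According to the calculation, the transition state comes at 35% of the stretch of the path in which the bonds change. I look at the same three bonds again: at 35% of the stretch of the path in which the bonds change the electronic energy at B3LYP-D3(BJ)/def2-SVP in the gas phase is 57.3 kcal/mol above the minimum at the reactant end of the path, with C8-C3 at 2.10 Å (bond order 0.42), C8-C7 at 2.27 Å (0.31), N5-C3 at 1.55 Å (0.76).

How is that position judged on the scale of the bond changes? In the calculation, judged by how far the bond changes have come, the transition state is central.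

Now the sequence. I take the formyl carbon C3 and its two partners, N5 and C8. The calculation finds that along the path C8-C3 changes before N5-C3. I put the same question to the two cut bonds, and the calculation finds that along the path C8-C7 changes before N5-C3. As for separate phases, along the path the bonds change in one stage.

The height remains. The path's own top corresponds to a barrier of 57.3 kcal/mol in electronic energy above the minimum at the reactant end of the path at B3LYP-D3(BJ)/def2-SVP in the gas phase. On the same geometries, the calculation gives a barrier of 63.8 kcal/mol in electronic energy above the minimum at the reactant end of the path at ωB97M-V/def2-TZVP//B3LYP-D3(BJ)/def2-SVP in the gas phase.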